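Student: How high is the barrier for this formyl shift with ring opening, and which of the two breaking bonds has changed further at the saddle point?

Let me set the problem properly. The step is `C[CH:9]1[O:8]N[C:5]1(N)[CH:2]=O>>C/[CH:9]=[C:5](/N)N[O:8][CH:2]=O`. How high is the barrier, and which of the two breaking bonds, C9-O8 or C5-C2, is further along at the transition state? The convention: unless something else is named, an energy here is an electronic energy at B3LYP-D3/TZVP in the gas phase, and a barrier is counted from the reactant as the data set optimised it on its own. Bond orders and charges are ours, at B3LYP-D3(BJ)/def2-SVP on the geometries of the RGD1 data set; the energies are that set's own, at B3LYP-D3/TZVP; the set assigned the saddle point to this reaction with a trained classifier, and it reports no path followed from it at a DFT level. The data set lists this step in the opposite direction: the side told here as the reactant is the one that it lists as the product, and the barrier told here is counted from the data set's own energies of the saddle point and of that side.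

Now the solution, and we begin with the drawn structures. The reactant `C[CH:9]1[O:8]N[C:5]1(N)[CH:2]=O` holds a ring of four atoms: C9, O8, a nitrogen and C5. C9 bears a methyl group. C5 bears an amino group and the formyl group, whose carbon is C2. In the product `C/[CH:9]=[C:5](/N)N[O:8][CH:2]=O` there is no ring. C9-O8 breaks and C5-C2 breaks, while C2-O8 forms, so the formyl group sits on oxygen in the product. C5-C9 rises to a double bond. The nitrogen stays bonded to both O8 and C5 on both sides. The reacting atoms C2, C5, C9 and O8 themselves make a ring of four at the transition state.

What would one say from the structures alone? The forecaster reasoned that the amino group on C5 should push electron density toward the breaking bond at C9, so that O8 should take on partial negative character and accept the formyl carbon. It expected opening of the small ring, the new ester bond and the new enamine to drive the step. The forecaster thought that three bonds changing at once should nonetheless cost something, and that the formyl carbon would have to swing over to reach the oxygen. For the geometry, the forecaster pictured an even exchange of the oxygen between its two carbon partners, so that both contacts should be stretched to the same length.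

Take the energy question. For the climb the calculation gives a barrier of 69.7 kcal/mol in electronic energy at B3LYP-D3/TZVP in the gas phase (above the reactant as the data set optimised it on its own). On the barrier: the blind forecast of 32.0 kcal/mol for the barrier in electronic energy at B3LYP-D3/TZVP in the gas phase (above the reactant as the data set optimised it on its own) came out 37.7 kcal/mol too low. For the balance of the two sides the calculation gives a -23.4 kcal/mol reaction energy in electronic energy at B3LYP-D3/TZVP in the gas phase (between the molecules of the two sides, each as the data set optimised it on its own). The way back has a 93.1 kcal/mol reverse barrier in electronic energy at B3LYP-D3/TZVP in the gas phase (above the product as the data set optimised it on its own).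

Next, the geometry around the oxygen. The calculated saddle point shows 1.69 Å for C5-C2 and 2.33 Å for C9-O8 and 1.96 Å for C2-O8 at the transition state. On the breaking contact of the oxygen: the forecast of 1.95 Å for C9-O8 came out 0.38 Å too short. On the forming contact: the forecast of 1.95 Å for C2-O8 came out 0.01 Å too short, which counts as a hit.

Lengths of different kinds of bond are awkward to set against each other, and the question asks how far each bond has changed. For that we turn to bond orders, and a word on what they mean here: charges are IAO charges and bond orders are Wiberg bond orders in the IAO basis, at B3LYP-D3(BJ)/def2-SVP on the data set's geometries. The calculation gives a C9-O8 bond order of 0.32 at the transition state and a C5-C2 bond order of 0.70. On the two breaking bonds: C9-O8 has made 68% of its change in bond order, and C5-C2 has made 23% of its change in bond order. For the new bond, C2-O8 has made 35% of its change in bond order. The bond between the former ring carbons has a C5-C9 bond order of 1.13. The oxygen carries -0.45 e on O8, and the formyl carbon carries 0.26 e on C2. That settles the second half of your question: at the transition state, C5-C2 is less advanced than C9-O8.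

Answer: a barrier of 69.7 kcal/mol in electronic energy at B3LYP-D3/TZVP in the gas phase (above the reactant as the data set optimised it on its own); C9-O8 further along than C5-C2 at the transition state.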